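`Br[C:8]#[N+:4][O-:6].COC(=O)C1=CC(=O)[CH:3]=[CH:7]C1=O`

Four rival paths start from one pair of structures. The nitrile oxide is `Br[C:8]#[N+:4][O-:6]`: C8 bears the bromine, N4 stands between C8 and O6, N4 carries the positive formal charge and O6 the negative one. Its partner is the six-membered ring `COC(=O)[C:9]1=[CH:1]C(=O)C=CC1=O`, with two ring carbonyl groups and a methyl ester group on C9. That ring holds two carbon-carbon double bonds. One of them is C9-C1, and C9 is the carbon with the ester group. The other stands across the ring, each of its carbons carrying one hydrogen, and its atoms are labelled C3 and C7 in `COC(=O)C1=CC(=O)[CH:3]=[CH:7]C1=O`.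

The paths differ in two choices: which double bond reacts, and which way round the nitrile oxide adds to it. On path 1, C8-C9 and O6-C1 form: `Br[C:8]#[N+:4][O-:6].COC(=O)[C:9]1=[CH:1]C(=O)C=CC1=O>>COC(=O)[C@:9]12C(=O)C=CC(=O)[C@H:1]1[O:6][N:4]=[C:8]2Br`. Path 2 uses the same double bond the other way round, and C8-C1 and O6-C9 form: `Br[C:8]#[N+:4][O-:6].COC(=O)[C:9]1=[CH:1]C(=O)C=CC1=O>>COC(=O)[C@:9]12C(=O)C=CC(=O)[C@H:1]1[C:8](Br)=[N:4][O:6]2`. Path 3 turns to the other double bond, where C8-C3 and O6-C7 form: `Br[C:8]#[N+:4][O-:6].COC(=O)C1=CC(=O)[CH:3]=[CH:7]C1=O>>COC(=O)C1=CC(=O)[C@@H:3]2[C:8](Br)=[N:4][O:6][C@@H:7]2C1=O`. On path 4, that double bond adds the other way round, and C8-C7 and O6-C3 form: `Br[C:8]#[N+:4][O-:6].COC(=O)C1=CC(=O)[CH:3]=[CH:7]C1=O>>COC(=O)C1=CC(=O)[C@H:3]2[O:6][N:4]=[C:8](Br)[C@H:7]2C1=O`. Each product has a new five-membered ring fused to the six-membered ring, and on every path C8-N4 drops from a triple to a double bond. On paths 1 and 2, C9-C1 drops to a single bond and the ester-bearing carbon ends up with no hydrogen and four ring or substituent carbons or oxygens around it. On paths 3 and 4, C3-C7 drops to a single bond and the ester-bearing double bond stays as drawn.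

Three questions stay open. How far have the two new bonds come at each transition state? How high is each barrier from the common zero? Does any one path stand clear of the rest?

The bonds come first, and the bond orders are of Wiberg's kind, in the IAO basis, at B3LYP-D3(BJ)/def2-SVP. On path 1 the reacting atoms form a ring of five atoms at the saddle point, and the optimised structure has C8-C9 at 2.25 Å and O6-C1 at 2.18 Å at the transition state of path 1. For this structure, on average the two forming bonds stand at 27% of their change in bond order. Path 2 shows C8-C1 at 2.16 Å and O6-C9 at 2.35 Å at the transition state of path 2, and on average the two forming bonds stand at 25% of their change in bond order. At the other double bond, path 3 has C8-C3 at 2.22 Å and O6-C7 at 2.31 Å at the transition state of path 3, and on average the two forming bonds stand at 26% of their change in bond order. Path 4 shows C8-C7 at 2.21 Å and O6-C3 at 2.32 Å at the transition state of path 4, and on average the two forming bonds stand at 26% of their change in bond order.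

The heights come next, from one shared zero: the level here is ωB97M-V/def2-TZVP//B3LYP-D3(BJ)/def2-SVP in the gas phase and the kind of energy electronic energy, save where another is named; a barrier is measured from the separated molecules. Path 1 has a barrier of 6.3 kcal/mol in electronic energy above the separated molecules at ωB97M-V/def2-TZVP//B3LYP-D3(BJ)/def2-SVP in the gas phase on path 1. Path 2 shows a barrier of 5.3 kcal/mol in electronic energy above the separated molecules at ωB97M-V/def2-TZVP//B3LYP-D3(BJ)/def2-SVP in the gas phase on path 2. Path 3 comes to a barrier of 6.6 kcal/mol in electronic energy above the separated molecules at ωB97M-V/def2-TZVP//B3LYP-D3(BJ)/def2-SVP in the gas phase on path 3. Path 4 has a barrier of 6.3 kcal/mol in electronic energy above the separated molecules at ωB97M-V/def2-TZVP//B3LYP-D3(BJ)/def2-SVP in the gas phase on path 4. Beyond each barrier lies a product, and the calculation has a reaction energy on path 1 of -48.3 kcal/mol in electronic energy between the separate, relaxed molecules of the two sides at ωB97M-V/def2-TZVP//B3LYP-D3(BJ)/def2-SVP in the gas phase. Path 2 shows a reaction energy on path 2 of -49.7 kcal/mol in electronic energy between the separate, relaxed molecules of the two sides at ωB97M-V/def2-TZVP//B3LYP-D3(BJ)/def2-SVP in the gas phase. Path 3 has a reaction energy on path 3 of -48.7 kcal/mol in electronic energy between the separate, relaxed molecules of the two sides at ωB97M-V/def2-TZVP//B3LYP-D3(BJ)/def2-SVP in the gas phase. Path 4 shows a reaction energy on path 4 of -48.6 kcal/mol in electronic energy between the separate, relaxed molecules of the two sides at ωB97M-V/def2-TZVP//B3LYP-D3(BJ)/def2-SVP in the gas phase.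

Now the verdict on the barriers. The barrier in electronic energy above the separated molecules at ωB97M-V/def2-TZVP//B3LYP-D3(BJ)/def2-SVP in the gas phase of path 4 and that of path 2 lie 0.9 kcal/mol apart, which counts as about the same, and path 2 and path 4 lie too close to name a winner. The series as a whole spans a range of 1.3 kcal/mol between the lowest and the highest value of the barrier in electronic energy above the separated molecules at ωB97M-V/def2-TZVP//B3LYP-D3(BJ)/def2-SVP in the gas phase in the series. Pair by pair, the barrier in electronic energy above the separated molecules at ωB97M-V/def2-TZVP//B3LYP-D3(BJ)/def2-SVP in the gas phase on path 3, 6.6 kcal/mol, is higher than that on path 2, 5.3 kcal/mol. For the next pair, the barrier in electronic energy above the separated molecules at ωB97M-V/def2-TZVP//B3LYP-D3(BJ)/def2-SVP in the gas phase on path 3, 6.6 kcal/mol, and that on path 1, 6.3 kcal/mol, are about the same. Finally, the barrier in electronic energy above the separated molecules at ωB97M-V/def2-TZVP//B3LYP-D3(BJ)/def2-SVP in the gas phase on path 1, 6.3 kcal/mol, and that on path 4, 6.3 kcal/mol, are about the same.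

What sets the four transition states apart? How evenly do the two new bonds develop at each saddle point? In rising order of the synchronicity at the transition state: path 2, 0.76; path 4, 0.89, and path 3, 0.90, about the same; path 1, 0.98. And where do the saddle points lie along their paths? The transition state is early in all four paths.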